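Let us start at the board with what is drawn. The azide `[N-:3]=[N+:6]=[N:9]c1cccc(F)c1` carries its three nitrogens on a benzene ring with a fluorine in the meta position: N9 sits on the ring, N6 is the middle atom, N3 is the open end. The partner `C[C:5]1=[CH:8]C1` is a three-membered ring whose double bond joins C5, which bears a methyl group, and C8, which bears a hydrogen. N9-C8 forms and N3-C5 forms, and we end at `C[C@@:5]12C[C@@H:8]1[N:9](c1cccc(F)c1)[N:6]=[N:3]2`, where the carbon ring is kept and shares C5 and C8 with the new nitrogen ring.

Before any number, the view from the structures alone. The forecaster reasoned that the small ring would already bend its alkene carbons toward the shape they need. It reasoned that turning them into saturated carbons should set free energy stored in that ring. The methyl group and the fluorine were expected to count for little on balance. The forecaster concluded that the climb should lie below that of an ordinary alkene, and that the energy released should be large.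

Now the convention: what follows is electronic energy at ωB97M-V/def2-TZVP on geometries from B3LYP-D3(BJ)/def2-SVP in the gas phase wherever nothing else is named, with each barrier counted from the separated molecules. For this saddle point we get a barrier of 15.3 kcal/mol in electronic energy above the separated molecules at ωB97M-V/def2-TZVP//B3LYP-D3(BJ)/def2-SVP in the gas phase. On that height, the blind forecast of 13.0 kcal/mol for the barrier in electronic energy above the separated molecules at ωB97M-V/def2-TZVP//B3LYP-D3(BJ)/def2-SVP in the gas phase was 2.3 kcal/mol too low. The blind forecast of -52.0 kcal/mol for the reaction energy in electronic energy between the separate, relaxed molecules of the two sides at ωB97M-V/def2-TZVP//B3LYP-D3(BJ)/def2-SVP in the gas phase was 3.9 kcal/mol too high.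

Next we walk through the kinds of energy. Adding vibrations at rest, going from electronic energy to electronic energy with zero-point energy at B3LYP-D3(BJ)/def2-SVP in the gas phase moves the barrier, counted from the separated molecules, by 0.8 kcal/mol, which counts as about the same. One step on, going from electronic energy to enthalpy at B3LYP-D3(BJ)/def2-SVP in the gas phase moves the barrier, counted from the separated molecules, by 0.3 kcal/mol, which counts as about the same. With the free energy we write down a barrier of 28.0 kcal/mol in free energy (harmonic, 1 atm) above the separated molecules at ωB97M-V/def2-TZVP//B3LYP-D3(BJ)/def2-SVP in the gas phase. The treatment after Grimme gives each vibration an entropy between that of a harmonic oscillator and that of a free rotor, closer to the rotor the softer the vibration, while zero-point energy and enthalpy stay harmonic. Treated that way we have a barrier of 29.1 kcal/mol in free energy (low modes after Grimme, 1 atm) above the separated molecules at ωB97M-V/def2-TZVP//B3LYP-D3(BJ)/def2-SVP in the gas phase. Changing the standard state as well leaves a barrier of 27.2 kcal/mol in free energy (low modes after Grimme, 1 M) above the separated molecules at ωB97M-V/def2-TZVP//B3LYP-D3(BJ)/def2-SVP in the gas phase.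

Finally, the same geometries at other levels: with the saddle point and the minima on both sides kept as optimised at B3LYP-D3(BJ)/def2-SVP, the barrier in electronic energy above the separated molecules in the gas phase comes to 9.8 kcal/mol at B3LYP-D3(BJ)/def2-SVP, 8.7 kcal/mol at B3LYP-D3(BJ)/6-31G(d), 12.9 kcal/mol at B3LYP-D3(BJ)/def2-TZVP, 13.8 kcal/mol at M06-2X/6-31G(d) and 15.3 kcal/mol at ωB97M-V/def2-TZVP.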